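The diene `[CH2:5]=[CH:4][C:2](=[CH2:7])C` carries one methyl group, on the inner carbon C2, and C2 is joined to the methylene end C7. The other inner carbon, C4, bears a hydrogen and is joined to the methylene end C5. In the partner `C[C:8](C)=[S:9]`, C8 carries two methyl groups and is double-bonded to S9.

The reaction as drawn is `C[C:2]([CH:4]=[CH2:5])=[CH2:7].C[C:8](C)=[S:9]>>C[C:2]1=[CH:4][CH2:5][C:8](C)(C)[S:9][CH2:7]1`. The step drawn here, read from left to right, is a hetero-Diels-Alder reaction of a diene with a thiocarbonyl compound.

What must change on the way across? C5-C8 forms and C7-S9 forms, so a six-membered ring that holds S9 closes in the product. C4-C2 rises to a double bond. C5-C4 drops to a single bond, C2-C7 drops to a single bond, and C8-S9 drops to a single bond.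

Where do the energies of this step come from? The saddle point and the minima on both sides were optimised at B3LYP-D3(BJ)/def2-SVP, and each other level here is a single point on those geometries. The setting, unless another is named: electronic energy, B3LYP-D3(BJ)/def2-SVP, the gas phase, with a barrier measured from the separated molecules.

What does a change of level do to the barrier? Take first the level that keeps the geometry's functional and exchanges the basis set. Going from B3LYP-D3(BJ)/def2-SVP to B3LYP-D3(BJ)/6-31G(d)//B3LYP-D3(BJ)/def2-SVP, in electronic energy in the gas phase, moves the barrier, counted from the separated molecules, by 0.1 kcal/mol: the two values count as about the same. What happens with a new functional on that same basis set? Going from B3LYP-D3(BJ)/def2-SVP to M06-2X/6-31G(d)//B3LYP-D3(BJ)/def2-SVP, in electronic energy in the gas phase, raises the barrier, counted from the separated molecules, by 2.7 kcal/mol. And with that functional on another basis set? Going from B3LYP-D3(BJ)/def2-SVP to M06-2X/def2-TZVP//B3LYP-D3(BJ)/def2-SVP, in electronic energy in the gas phase, raises the barrier, counted from the separated molecules, by 5.6 kcal/mol. One level remains, with a further functional and a further basis set. Going from B3LYP-D3(BJ)/def2-SVP to ωB97X-D/6-311+G(d,p)//B3LYP-D3(BJ)/def2-SVP, in electronic energy in the gas phase, raises the barrier, counted from the separated molecules, by 6.9 kcal/mol.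

How high, then, does the barrier stand at each level? On the geometries optimised at B3LYP-D3(BJ)/def2-SVP, the saddle point's and those of the minima on both sides, the barrier in electronic energy above the separated molecules in the gas phase comes to 8.7 kcal/mol at B3LYP-D3(BJ)/def2-SVP, 8.6 kcal/mol at B3LYP-D3(BJ)/6-31G(d), 11.4 kcal/mol at M06-2X/6-31G(d), 14.3 kcal/mol at M06-2X/def2-TZVP and 15.6 kcal/mol at ωB97X-D/6-311+G(d,p).

What of the whole step, from the two separate molecules to the ring? At the geometry's own level, the ring closure comes with a -38.1 kcal/mol reaction energy at B3LYP-D3(BJ)/def2-SVP in the gas phase, in electronic energy, between the separate, relaxed molecules of the two sides. Next in the same order stands a -37.7 kcal/mol reaction energy at B3LYP-D3(BJ)/6-31G(d)//B3LYP-D3(BJ)/def2-SVP in the gas phase, in electronic energy, between the separate, relaxed molecules of the two sides. Then comes a -43.4 kcal/mol reaction energy at M06-2X/6-31G(d)//B3LYP-D3(BJ)/def2-SVP in the gas phase, in electronic energy, between the separate, relaxed molecules of the two sides. The step then shows a -38.8 kcal/mol reaction energy at M06-2X/def2-TZVP//B3LYP-D3(BJ)/def2-SVP in the gas phase, in electronic energy, between the separate, relaxed molecules of the two sides, and the final level gives a -39.3 kcal/mol reaction energy at ωB97X-D/6-311+G(d,p)//B3LYP-D3(BJ)/def2-SVP in the gas phase, in electronic energy, between the separate, relaxed molecules of the two sides.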